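Put yourself in the forecaster's chair. It could see the structures, the bonds that change, the level of theory, the medium and what was being asked; it could see no number of the calculation. This is the step as drawn: `C[c:6]1[cH:3][cH:9]c(=O)o[cH:2]1.C[C:1]#[C:8]C>>C[C:6]1=[CH:3][C@H:9]2C(=O)O[C@@H:2]1[C:8](C)=[C:1]2C`. The step drawn here, read from left to right, is a Diels-Alder reaction of a 2-pyrone with an alkyne. Partner A is `C[c:6]1[cH:3][cH:9]c(=O)o[cH:2]1`, which bears C2, C3, C6 and C9, and partner B is `C[C:1]#[C:8]C`, which bears C1 and C8.

What can you read off the drawing? Partner A's ring holds six atoms. C9 stands next to the carbonyl carbon and C2 next to the ring oxygen. C3 and C6 lie between them, and C6 carries a methyl group. Two bonds form, C9-C1 and C2-C8. C3-C6 gains double-bond character, while C9-C3 and C6-C2 drop to single bonds. C1-C8 is drawn triple on the left and double on the right.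

What would you make of that with no numbers? The forecaster reasoned that the ring would be a deactivated diene, since breaking up its delocalization should cost energy. The forecaster argued that the alkyne would be a poor partner, since its methyl groups should donate only weakly and bending it should be costly. The forecaster concluded that both costs would push the barrier up. It expected the polarization to come from the diene alone, but mistook C2 for the donor end and C9 for the acceptor end, when in this pyrone C9 is the nucleophilic end and C2 the electrophilic one. The forecaster expected a slight difference between the two forming bonds, with the bond to C9 a little shorter. The forecaster judged that the endothermic-looking bond reorganization would place the transition state in the middle of the path.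

Now open the calculation. The path runs in one stage, and the saddle point on it has a single imaginary frequency of 471i cm-1.

How long are the forming bonds there? The optimised structure has C9-C1 measuring 2.33 Å at the transition state. The forecast of 2.20 Å for C9-C1 came out 0.13 Å too short, which counts as a hit. Turn to the other forming bond, which comes with C2-C8 measuring 2.14 Å. The forecast of 2.27 Å for C2-C8 came out 0.13 Å too long, which counts as a hit. The guess that the bond to C9 would be the shorter of the two does not hold, however: it is the longer. For scale, compare C9-C1 measuring 1.54 Å at the product end of the path and C2-C8 measuring 1.53 Å.

What does it cost to reach that geometry? The level is ωB97X-D/def2-TZVP//B3LYP-D3(BJ)/def2-SVP in the gas phase and the energies are given in electronic energy, unless something else is named; a barrier is counted from the complex of the two partners. The bill opens with 20.8 kcal/mol of electronic energy to distort partner A into its transition-state shape at B3LYP-D3(BJ)/def2-SVP in the gas phase. Beside it stands 16.6 kcal/mol of electronic energy to distort partner B into its transition-state shape at B3LYP-D3(BJ)/def2-SVP in the gas phase. The partners then meet with an electronic interaction energy of -16.3 kcal/mol between the two distorted partners at the transition state at B3LYP-D3(BJ)/def2-SVP in the gas phase. Two figures describe the climb. One is a barrier of 21.2 kcal/mol in electronic energy above the separated molecules at B3LYP-D3(BJ)/def2-SVP in the gas phase. The other is a barrier of 32.3 kcal/mol in electronic energy above the complex of the two partners at ωB97X-D/def2-TZVP//B3LYP-D3(BJ)/def2-SVP in the gas phase. The blind forecast of 28.0 kcal/mol for the barrier in electronic energy above the complex of the two partners at ωB97X-D/def2-TZVP//B3LYP-D3(BJ)/def2-SVP in the gas phase came out 4.3 kcal/mol too low. The step as a whole closes with a reaction energy in electronic energy between the minima at the two ends of the path at ωB97X-D/def2-TZVP//B3LYP-D3(BJ)/def2-SVP in the gas phase that comes to -31.5 kcal/mol. The forecaster's impression of an endothermic bond reorganization does not hold at this level: the step is exothermic.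

Which orbital pairing sits closer in energy? The gap from the HOMO of partner A to the LUMO of partner B at B3LYP-D3(BJ)/def2-SVP, 8.0 eV, is larger than the gap from the HOMO of partner B to the LUMO of partner A at B3LYP-D3(BJ)/def2-SVP, 5.0 eV. And how much charge crosses between the partners? By bond order is meant the Wiberg bond order in the IAO basis, by charge the IAO charge, at B3LYP-D3(BJ)/def2-SVP. On that footing, partner A has taken up 0.04 e of charge at the transition state, and partner B has given up 0.04 e of charge at the transition state.

How far have the bonds come at the saddle point? Inside partner A's ring you find a bond order of 1.42 for C3-C6 at the transition state, a bond order of 1.42 for C9-C3 and a bond order of 1.33 for C6-C2. Partner B's reacting bond shows a bond order of 2.37 for C1-C8. The forming bonds carry a bond order of 0.28 for C9-C1 and a bond order of 0.38 for C2-C8. In terms of progress, C9-C1 stands at 29% of its change in bond order, and C2-C8 stands at 38% of its change in bond order. The two forming bonds have made 34% of their change in bond order on average, and the calculation records a synchronicity of 0.87 at the transition state. Where on the path does that place the saddle point? The blind forecast that the transition state would be central does not hold: the transition state is early.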